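What happens to each bond in the step `CCCCC[C@H](C[C@:1](OCC(F)(F)F)([O-:5])[NH2+:4]CCC)N=C(N)N.c1cc[nH:8][c:10](=[O:3])c1>>CCCCC[C@H](C[C@:1](OCC(F)(F)F)([OH:5])[NH:4]CCC)N=C(N)N.c1cc[n:8][c:10]([OH:3])c1`, and how high is its barrier?

C1 carries four groups: O5 with a formal negative charge, N4 with a formal positive charge, the oxygen of the trifluoroethoxy group, and a methylene group that joins it to the rest of the chain. N4 also bears H4 and a propyl group. In the pyridone, a ring of six atoms, N8 bears H8 and is bonded to C10, which carries O3 as a carbonyl oxygen. O5 and N4 are both bonded to C1, just as N8 and O3 are both bonded to C10. In the reactants, neither O5 nor O3 bears a hydrogen. In the products, O5 carries the former H8, O3 carries the former H4, N4 is neutral and N8 bears no hydrogen. The O5-H8 and H4-O3 bonds form, and the N4-H4 and N8-H8 bonds break. H8 therefore changes from N8 to O5, while H4 changes from N4 to O3.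

What happens here is a proton relay through 2-pyridone that turns a zwitterionic tetrahedral adduct into the neutral form.

From these structures the forecaster reasoned that the separated charges on O5 and N4 would be strongly destabilising. It expected a tightly bound reactant, with H8 and H4 pulled towards their new partners. The barrier should then be mostly the cost of moving two light atoms and reorganising the ring bonds of the pyridone. The forecaster judged O5 to be the stronger driving partner. N8-H8 should therefore be clearly stretched at the saddle point. The forming H4-O3 bond should remain long at the transition state.

What does the saddle point look like? The optimised structure has 1.04 Å for O5-H8 and 1.39 Å for H4-O3 and 1.17 Å for N4-H4 and 1.58 Å for N8-H8 at the transition state. The guess of 1.25 Å for N8-H8 ended up 0.33 Å too short. On the bond to O3, the guess of 1.45 Å for H4-O3 turned out 0.06 Å too long. For comparison, the reactant shows N4-H4 measuring 1.04 Å in the path's first minimum and N8-H8 measuring 1.05 Å at the reactant end of the path. The products show O5-H8 of length 0.99 Å at the product end and H4-O3 measuring 1.00 Å at the product end of the path.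

Bond orders are Wiberg's, from GFN2-xTB. The two bonds to H8 show a bond order of 0.68 for O5-H8 in the transition structure and a bond order of 0.17 for N8-H8. Around H4 the calculation returns a bond order of 0.29 for H4-O3 and a bond order of 0.57 for N4-H4. For the two carbon-oxygen bonds, the computed values are a bond order of 1.07 for C1-O5 and a bond order of 1.31 for O3-C10.

How high is the step?

Both geometries and energies were obtained with a neural network potential named OrbMol v2. Gas-phase electronic energy is meant, measured from the starting minimum, unless said otherwise; at the reactant end the molecules form a single complex. The step has a barrier of 7.6 kcal/mol. The blind forecast of 3.0 kcal/mol for the barrier was 4.6 kcal/mol too low. The step closes with a reaction energy of 0.5 kcal/mol, between the path's two minima, where the products lie together as one complex. The barrier rests on one starting conformer. The potential stands in for ωB97M-V/def2-TZVPD. To agree with DFT on like steps, the energy of the saddle point was lowered by three tenths of a kcal/mol.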